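`c1cccc(c1S(N1c2ccccc2CO[C@@H](C1)n1cnc2nc(Cl)n[c:8]([Cl:2])c21)(=O)=O)[N+]([O-])=O.[NH:1]1CCCC1`

Two bonds concern you today, C8-N1 and C8-Cl2, and this is the step that holds them: `c1cccc(c1S(N1c2ccccc2CO[C@@H](C1)n1cnc2nc(Cl)n[c:8]([Cl:2])c21)(=O)=O)[N+]([O-])=O.[NH:1]1CCCC1>>[c:8]1([NH+:1]2CCCC2)nc(nc2ncn(c12)[C@H]1OCc2ccccc2N(S(=O)(c2ccccc2[N+]([O-])=O)=O)C1)Cl.[Cl-:2]`. C8-N1 forms and C8-Cl2 breaks. In kind, the step is an attack of a neutral amine at a heteroaryl carbon that carries chlorine.

What can you read off the drawing? The pyrrolidine is a ring of five atoms. N1 carries one hydrogen in the reactant and keeps it in the product, where N1 bears a formal positive charge. Cl2 appears in the products as a separate anion. C8 lies in a ring of the substrate that bears a second chlorine, and that chlorine stays in place.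

Now, what is the barrier? Is it one number at all? What becomes of it when you change the kind of energy, and what when you change the zero?

Before any number, one convention: barriers count from the separated molecules, in gas-phase electronic energy, unless said otherwise. Behind both energies and geometries stands a neural network potential, OrbMol v2.

Which kind of energy comes first? The bare electronic energy, and there the saddle point carries a barrier of 5.1 kcal/mol above the separate molecules, in electronic energy. The barrier comes from a single initial conformer.

Can you go on to free energy? You need one idea for that. The treatment of low modes after Grimme gives each vibration an entropy between that of a harmonic oscillator and that of a free rotor, the softer the vibration the closer to the rotor, while zero-point energy and enthalpy stay harmonic. Now the move from one kind of energy to the other: the barrier measured from the separate molecules goes up by 15.5 kcal/mol as free energy (low modes after Grimme, at 298 K and 1 atm) replaces electronic energy. The saddle point then carries a barrier of 20.6 kcal/mol above the separated molecules, in free energy.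

And the zero? From where do you count? Two partners offer two zeros. The electronic barrier is 8.0 kcal/mol higher from the two partners' complex than from the separate molecules. You read a barrier of 13.1 kcal/mol above the partners' complex, in electronic energy. In free energy you read a barrier of 16.3 kcal/mol above the partners' complex, in free energy.

And where does the step lead? This step has a reaction energy of -11.7 kcal/mol from one end of the path to the other, where the products remain together as an ion pair (counted from the reactants' complex, not from the isolated molecules), in electronic energy. The potential mimics ωB97M-V with def2-TZVPD. The energy of the saddle point was lowered by three tenths of a kcal/mol, to agree with DFT on steps of this kind.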